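`C=[N:7][C:6](C)(O)[O:9][CH3:2]`

A methoxy group and an imine nitrogen share one carbon, C6, in the reaction `C=[N:7][C:6](C)(O)[O:9][CH3:2]>>C[C:6](O)=[O:9].C=[N:7][CH3:2]`. In this step a carbon-nitrogen bond forms, a carbon-nitrogen bond breaks, a carbon-oxygen bond breaks and a carbon-oxygen single bond becomes a double bond; the steps of its class, steps that start from one molecule, taken from two public data sets and computed anew, all share this pattern of bonds between the same elements. Of a structure only the changing bonds, and which of them have an atom in common, decide on membership; 10 non-hydrogen atoms is the largest member's size.

The reactant `C=[N:7][C:6](C)(O)[O:9][CH3:2]` is one molecule, and no atom in it carries a formal charge. C6 bears no hydrogen: its four neighbours are a methyl group, a hydroxyl group, N7 and O9. N7 is joined to C6 by a single bond and to a methylene end by a double bond. O9 links C6 to C2, and C2 is a methyl carbon with O9 as its only neighbour other than hydrogen. Along the chain, C2 stands two bonds from C6 and three bonds from N7. In the step, C2-O9 breaks and C6-N7 breaks, C2-N7 forms, and C6-O9 rises to a double bond. At the saddle point the reacting atoms C2, N7, C6 and O9 form a ring of four atoms. The products are acetic acid `C[C:6](=[O:9])O` and the imine `C=[N:7][CH3:2]`: C6 now bears O9 as a carbonyl oxygen, and N7 bears C2 as its methyl group.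

Counted from the minimum at the reactant end of the path: electronic energies, gas phase, geometries from B3LYP-D3(BJ)/def2-SVP throughout. 66.0 kcal/mol at B3LYP-D3(BJ)/def2-SVP, 68.7 kcal/mol at ωB97M-V/def2-TZVP: this step's barrier moves by +2.7 kcal/mol between the two. In its class, 128 steps computed alike, the same change comes to +1.0 kcal/mol in the median and to between -1.4 kcal/mol and +4.9 kcal/mol in eight of ten: this step lies inside that span. Here the allowance outweighs the class's median move, +1.0 kcal/mol; for a next step computed alike expect the barrier at ωB97M-V/def2-TZVP within 3.9 kcal/mol of its barrier at B3LYP-D3(BJ)/def2-SVP plus the class's median: of the steps counted, eight of ten or more bear that out. With nothing added this step's barriers at B3LYP-D3(BJ)/def2-SVP and at ωB97M-V/def2-TZVP lie 2.7 kcal/mol apart; once the median is added the distance is 1.7 kcal/mol (the sum: 67.0 kcal/mol): within the allowance. The 128 steps counted include this step.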